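Which bonds have to be made and broken, and between which labelled atoms, in `C[C:4](=[O:9])/[CH:7]=[CH:5]\[O:3][SiH2:6]c1c(F)c(F)c(F)c(F)c1F>>C/[C:4]([O:9][SiH2:6]c1c(F)c(F)c(F)c(F)c1F)=[CH:7]/[CH:5]=[O:3]`? As drawn, from left to right, this step is a 1,5-shift of a silyl group between the two oxygens of a silyl enol ether of a 1,3-dicarbonyl compound. Your answer comes straight from the labels: O9-Si6 forms and O3-Si6 breaks, so one bond to silicon is made and one is broken.

What is the molecule on the left? Start at the methyl end. C4 is a ketone carbon: it bears the methyl group, a double bond to O9 and a single bond to C7. C7 carries one hydrogen and a double bond to C5. C5 carries one hydrogen and a single bond to O3, and O3 holds the silyl group. Across the double bond between C7 and C5, the drawing places C4 and O3 on the same side.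

And what sits on silicon? Si6 bears two hydrogens and a pentafluorophenyl ring, joined through a ring carbon. The methyl group, those two hydrogens and the ring are drawn unchanged on both sides of the arrow. Both molecules are neutral, with no formal charges.

What is new on the right? O9 now holds the silyl group. C4-C7 rises to a double bond and C7-C5 drops to a single bond. O9-C4 drops to a single bond and C5-O3 rises to a double bond. C4 thus bears the methyl group, the silylated oxygen O9 and a double bond to C7, while C5 has become an aldehyde carbon with its one hydrogen. Across the new double bond, the drawing places O9 and C5 on the same side.

Both barriers count from the reactant at its lowest located minimum, at B3LYP-D3(BJ)/def2-SVP, with geometries and harmonic frequencies of that level, as an ideal gas at 298.15 K and 1 atm; in this class one molecule passes through the saddle point. Added here are the changes in zero-point energy and thermal enthalpy and the entropy term, which is minus the temperature times the change in entropy. In electronic energy 4.2 kcal/mol, in free energy 5.3 kcal/mol: this reaction's correction comes to +1.1 kcal/mol. One molecule keeps its translation and nearly all its rotation: the entropy term alone comes to +1.8 kcal/mol. 106 reactions counted for the class: a median correction of +1.2 kcal/mol, four in five between +0.4 kcal/mol and +2.2 kcal/mol; here it lies inside that range. A margin of 1.0 kcal/mol around the electronic barrier plus 1.2 kcal/mol took in at least four in five of these reactions: keep it for a further reaction. Here: 5.4 kcal/mol by the sum, 5.3 kcal/mol by the calculation: 0.1 kcal/mol apart, inside the margin.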